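Fused ring system on one side, a lone aromatic ring on the other, one single bond between them: that is the layout in all of these notes. Each shows a biaryl-type turn through the plane. Quick note on where the data come from before the drawings. The neural network potential OrbMol v2 supplied both geometries and energies. My checklist for each molecule: the ring layout, the atoms beside the axis, who passes whom, and the twist.

First comes case A, `c1(cncn1C)[C@@](c1[cH:6][c:4]2c(n(c([cH:3][c:7]2-[c:1]2[cH:2]ccc[c:5]2C)=O)C)cc1)(c1ccc(cc1)Cl)OC`, a quinolinone ring pair with a methyl group on the ring nitrogen. At C7 sits a benzene ring, joined through the bond C7-C1, and that ring carries a methyl group at C5. The benzo half of the pair holds a carbon bearing a methoxy group, a chlorophenyl ring and a methylimidazole ring. Around C7-C1 of case A, C4 belongs to a fused ring, C3 bears a hydrogen, C5 bears a methyl group and C2 bears a hydrogen. At the saddle point C4 of case A faces C2 and C3 faces C5. The twist about C7-C1 of case A reads 15° at the saddle point, against about 75° at the start and about 80° at the end. At the saddle point, where C4 of case A meets C2, H6···H2 is down to 1.70 Å.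

Next is case B, `N(C(=O)c1c(c2[c:15]([c:9]([cH:16]cc2)-[c:10]2[cH:11]cc(c[c:14]2C)C)[n:13]n1)N)CCC`, built on a cinnoline whose rings share C15 and its neighbouring carbon. The ring holding both nitrogens carries a propyl amide and an amino group, while C9 on the benzo ring bears a dimethylphenyl ring through C9-C10. Next to the axis of case B, C16 bears a hydrogen, C15 belongs to a fused ring, C11 bears a hydrogen and C14 bears a methyl group. Going through the plane brings C15 of case B past C11 and C16 past C14. The twist about C9-C10 of case B reads 0° in the transition structure, against about 65° at the start and about 65° at the end. Where C15 of case B passes C11, the nearest approach is N13···H11 at 1.96 Å.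

Last is case C, `c1(CNc2c[cH:20][c:19]([c:17]3n2cnn3)-[c:24]2[cH:21]ccn[c:22]2[CH3:23])c(F)cccc1OC`, a triazole fused to a pyridine, with the shared edge running through C17 and a ring nitrogen. C19 carries a methylpyridine ring through C24-C19, and the same ring holds an amine nitrogen leading to a benzyl group with fluorine and methoxy substituents. Of the four atoms beside the axis of case C, C21 bears a hydrogen, C22 bears a methyl group, C20 bears a hydrogen and C17 belongs to a fused ring. Going through the plane brings C22 of case C past C20 and C21 past C17. The twist about C24-C19 of case C goes from about 50° at the start to 0° in the transition state and to about 50° at the end. At the saddle point, where C22 of case C meets C20, H23···H20 is down to 1.96 Å. These molecules differ in more than the groups next to the axis.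

How do the barriers rank across the set? The zero is the starting minimum, with gas-phase electronic energy. The computation yields a barrier of 22.2 kcal/mol for case A and a saddle point 15.7 kcal/mol above the start for case B. The last entry is a climb of 5.8 kcal/mol to the saddle point for case C. One starting conformer of each molecule was followed. The end of case A lies at 0.5 kcal/mol against the start, which counts as level. End minus start of case B is 0.0 kcal/mol, too little to call one the lower. The end minus the start of case C comes to 0.1 kcal/mol, and the two count as level. The potential aims to copy ωB97M-V/def2-TZVPD. Each path keeps one set of bonds from start to end. Each molecule has a single computed saddle point here, and more may exist. Back to the question about the barriers. From the lowest barrier to the highest the order is case C, case B, case A.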